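The forecaster could see the drawn structures of the reactant and the product and the list of bonds that change, and it could see no number of the calculation. The step on the page is `C1CC[C@]2(C)[C@@H](C/C=C(\C=C)C)[C@](C)(O)[C:4]([O:3][CH2:9][CH:8]=[CH2:5])=[CH:1][C@H]2C1(C)C>>C(/C=C)(C)=C/C[C@@H]1[C@@]2([C@H](C(C)(C)CCC2)[C@H:1]([C:4](=[O:3])[C@@]1(C)O)[CH2:5][CH:8]=[CH2:9])C`. In kind, the step is a Claisen shift of an allyl enol ether. In the reactant an allyl group is attached to O3 through C9, and the chain carries its double bond between C8 and C5. O3 sits on C4, and the ring double bond lies between C1 and C4. C9-O3 breaks and C5-C1 forms. In the product the allyl group is bound to C1 through C5, its double bond lies between C8 and C9, and C4 carries a ketone.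

The forecaster reasoned that the strong new carbonyl would make the step give off energy. It reasoned that C9-O3 would be strongly stretched at the transition state. It expected C5-C1 to remain long there. The forecaster thought that the alkyl group at C4 should slightly favour cleavage of C9-O3. It judged that the hydroxyl on the neighbouring carbon would have little net effect. The forecaster pictured C1 as a ring carbon beside the ring fusion, near the angular methyl and the gem-dimethyl groups. That neighbourhood should keep the forming bond a bit long and should raise the barrier slightly. Ring substitution should lower the barrier a little. The forecaster concluded that the neighbourhood of C1 would offset this.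

The neural network potential OrbMol v2 produced both geometries and energies. Energies are gas-phase electronic energy, measured from the starting minimum. How high is the step? The calculation arrives at a 30.5 kcal/mol barrier. The blind guess of 30.0 kcal/mol for the barrier ended up 0.5 kcal/mol too low. The balance of the step is a -15.4 kcal/mol reaction energy from start to end of the path. A single starting conformer stands behind the barrier.

Now the bond that breaks. The reactant has C9-O3 of length 1.42 Å at the path's start, and the optimised saddle point has C9-O3 at 1.91 Å in the transition structure. The guess of 1.95 Å for C9-O3 proved 0.04 Å too long.

Wiberg bond orders come from GFN2-xTB. At the saddle point the oxygen side has C9-O3 with a bond order of 0.44 at the saddle, beside O3-C4 with a bond order of 1.37. The allyl carbons show C8-C9 with a bond order of 1.38 and C5-C8 with a bond order of 1.54. Around C1 the saddle point has C4-C1 with a bond order of 1.45 and C5-C1 with a bond order of 0.32.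

That leaves the new bond. The product has a C5-C1 separation of 1.55 Å at the product end. The saddle point structure has C5-C1 at 2.24 Å at the transition state. The guess of 2.27 Å for C5-C1 turned out 0.03 Å too long. The potential mimics ωB97M-V in def2-TZVPD. The energy of the saddle point was lowered by three tenths of a kcal/mol, a shift fitted to DFT on related steps.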